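What is the barrier of this step in two kinds of calculation, and what do I allow for on a next step of its class?

Let us take it from the drawing, `COC(=O)C[C:2]#[N+:4][S-:1].CC(=O)O[CH:8]=[CH2:6]>>COC(=O)C[C:2]1=[N:4][S:1][C@H:8](OC(C)=O)[CH2:6]1`. As drawn, from left to right, this step is a 1,3-dipolar cycloaddition of a nitrile sulfide to an alkene.

Look at the nitrile sulfide, `COC(=O)C[C:2]#[N+:4][S-:1]`, as a chain of three atoms: C2, N4 and S1. C2 is joined to N4 by a triple bond, N4 carries the formal plus charge, and S1, at the open end of the chain, carries the formal minus charge. On its other side C2 bears a methylene group, and that methylene group bears the methyl ester group, so the ester stands one carbon away from a reacting atom.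

The alkene, `[CH2:6]=[CH:8]OC(C)=O`, is vinyl acetate. Its double bond joins C6 and C8. C6 is a methylene end with two hydrogens. C8 bears one hydrogen and the oxygen of the acetate group, so that oxygen stands directly on a reacting atom.

Now pair the atoms as the labels do. The carbon end of the dipole meets the methylene end of the alkene, and the sulfur end meets the carbon with the acetate oxygen. Two bonds form, C2-C6 and S1-C8. C2-N4, drawn triple in the reactant, is drawn double in the product. C6-C8 drops to a single bond.

New in the product is a five-membered ring of C2, N4, S1, C8 and C6, in which N4 and S1 are neutral as drawn. C2 bears the side chain with the ester, C6 is a ring methylene, and C8 bears S1, C6, the acetate oxygen and one hydrogen, with one configuration drawn.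

Barriers from the complex of the two partners, in electronic energy, in the gas phase, on geometries optimised at B3LYP-D3(BJ)/def2-SVP. Counted from the separated molecules this step's barrier at B3LYP-D3(BJ)/def2-SVP is 0.9 kcal/mol: the two first bind to a complex 10.3 kcal/mol below them, and it is from that complex that the climb to the saddle point starts; so the barriers here count from it. The depth of the complex is no sharp number here: in a double-zeta basis close partners borrow each other's basis functions, and that lowers both the complex and the transition state by a few kcal/mol against the separated molecules. The barrier of this step: 11.2 kcal/mol at B3LYP-D3(BJ)/def2-SVP; 14.0 kcal/mol at ωB97M-V/def2-TZVP; the move, +2.8 kcal/mol. That move has a median of +2.8 kcal/mol in its class (667 steps computed alike) and runs from +1.7 kcal/mol to +4.0 kcal/mol in eight of ten: this step lies inside that span. Add the class's median to a barrier at B3LYP-D3(BJ)/def2-SVP: in eight of ten or more of these steps the sum lay within 1.2 kcal/mol of the barrier at ωB97M-V/def2-TZVP; on a next step of the class allow for as much. On this step itself 11.2 kcal/mol with the median added gives 14.0 kcal/mol, 0.0 kcal/mol from the 14.0 kcal/mol at ωB97M-V/def2-TZVP: within that allowance; with nothing added the two barriers lie 2.8 kcal/mol apart; this step is one of the 667 steps counted.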